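`c1ccc(-[c:3]2[n:8][n:11][cH:1][n:5][n:7]2)nc1.CO[C:2]#[CH:10]`

A pyridyl group sits on C3 of a six-membered ring with four nitrogen atoms, and a hydrogen sits on C1 across that ring. In the partner, a methoxy group sits on C2 of the alkyne and a hydrogen on C10.

The step as drawn is `c1ccc(-[c:3]2[n:8][n:11][cH:1][n:5][n:7]2)nc1.CO[C:2]#[CH:10]>>CO[C:2]1=[CH:10][C@H:1]2[N:11]=[N:8][C@:3]1(c1ccccn1)[N:7]=[N:5]2`.

Which bonds are new? Two bonds form, C3-C2 and C1-C10, so the carbon with the methoxy group joins the carbon with the pyridyl group. In the product, C3 and C1 are bridgeheads with three bridges between them: N8-N11, N7-N5 and C2-C10, each drawn as a double bond.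

The step drawn here, read from left to right, is a Diels-Alder reaction of an azine with an alkyne.

Where do the structures come from? The saddle point and the minima on both sides were optimised at B3LYP-D3(BJ)/def2-SVP in the gas phase. Every other level named here is a single point on those structures.

That leaves two questions. What does each of the other levels do to the barrier of this step, and in which direction? And how high is the barrier at each level?

What follows is electronic energy at B3LYP-D3(BJ)/def2-SVP in the gas phase, with each barrier counted from the separated molecules, wherever nothing else is named.

The first level to take keeps the functional and the basis set of the optimisation and leaves out the dispersion term. For this saddle point, going from B3LYP-D3(BJ)/def2-SVP to B3LYP/def2-SVP//B3LYP-D3(BJ)/def2-SVP, in electronic energy in the gas phase, raises the barrier, counted from the separated molecules, by 9.3 kcal/mol.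

The next level keeps the functional and changes the basis set. For the same saddle point, going from B3LYP-D3(BJ)/def2-SVP to B3LYP-D3(BJ)/def2-TZVP//B3LYP-D3(BJ)/def2-SVP, in electronic energy in the gas phase, raises the barrier, counted from the separated molecules, by 3.5 kcal/mol.

Then the functional changes and the basis set stays. Here, going from B3LYP-D3(BJ)/def2-SVP to PBE0-D3(BJ)/def2-SVP//B3LYP-D3(BJ)/def2-SVP, in electronic energy in the gas phase, lowers the barrier, counted from the separated molecules, by 2.5 kcal/mol.

The remaining level differs from the optimisation level in functional and in basis set alike. For this one, going from B3LYP-D3(BJ)/def2-SVP to ωB97X-D/6-311+G(d,p)//B3LYP-D3(BJ)/def2-SVP, in electronic energy in the gas phase, raises the barrier, counted from the separated molecules, by 5.5 kcal/mol.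

With the shifts settled, the barriers themselves come next, in the same order of levels. One set of structures, the saddle point and the minima on both sides as optimised at B3LYP-D3(BJ)/def2-SVP, gives a barrier in electronic energy above the separated molecules in the gas phase of 7.6 kcal/mol at B3LYP-D3(BJ)/def2-SVP, 16.9 kcal/mol at B3LYP/def2-SVP, 11.1 kcal/mol at B3LYP-D3(BJ)/def2-TZVP, 5.1 kcal/mol at PBE0-D3(BJ)/def2-SVP and 13.1 kcal/mol at ωB97X-D/6-311+G(d,p).

What remains is the energy between the two sides of the step, the bicyclic product against the pyridyl-bearing ring and the alkyne, each relaxed on its own. Starting from the level of the optimisation, the step carries a -46.5 kcal/mol reaction energy between the separate, relaxed molecules of the two sides, in electronic energy at B3LYP-D3(BJ)/def2-SVP in the gas phase. Leaving out the dispersion term, the calculation assigns it a -37.9 kcal/mol reaction energy between the separate, relaxed molecules of the two sides, in electronic energy at B3LYP/def2-SVP//B3LYP-D3(BJ)/def2-SVP in the gas phase. With the other basis set, the step has a -41.9 kcal/mol reaction energy between the separate, relaxed molecules of the two sides, in electronic energy at B3LYP-D3(BJ)/def2-TZVP//B3LYP-D3(BJ)/def2-SVP in the gas phase. Next comes a -55.3 kcal/mol reaction energy between the separate, relaxed molecules of the two sides, in electronic energy at PBE0-D3(BJ)/def2-SVP//B3LYP-D3(BJ)/def2-SVP in the gas phase. The last of the five is a -47.1 kcal/mol reaction energy between the separate, relaxed molecules of the two sides, in electronic energy at ωB97X-D/6-311+G(d,p)//B3LYP-D3(BJ)/def2-SVP in the gas phase.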